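The two partners can be described from their drawn structures alone. In `CO[C:6](C)=[C:3]=O`, C6 carries a methoxy group and a methyl group and is doubly bonded to C3, which is in turn doubly bonded to oxygen, so that C3 is the middle atom of a cumulated pair of double bonds. In `C[C:1]1=[CH:5]C1`, C1 and C5 are the two doubly bonded atoms of a three-membered ring; C1 bears a methyl group, C5 bears a hydrogen, and a methylene group links the two. The product `CO[C@@:6]1(C)[C:3](=O)[C@H:5]2C[C@@:1]12C` joins these four carbon atoms into a four-membered ring that shares one edge with the three-membered ring retained from the second partner.

The changes in bonding can be read from the same drawings. C6-C1 forms between the two carbon atoms that each carry a methyl group, and C3-C5 forms between the carbonyl carbon and the carbon that bears hydrogen. C6-C3 drops to a single bond, and C5-C1 drops to a single bond as well, while the carbonyl group on C3 stays a carbonyl group in the product. Two carbon atoms that carry no hydrogen, C6 and C1, end up as neighbours in the new ring.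

Two questions are left open by the drawings. How high does the saddle point of this step lie, and how much energy separates the two sides? A third question belongs to any such number: how does it differ when the same stationary points are evaluated at other levels? A convention is needed for what comes next: energies are given in electronic energy at B3LYP-D3(BJ)/def2-SVP in the gas phase, unless something else is named, and a barrier is counted from the separated molecules. This level is also the one at which the saddle point and the minima were optimised, and every other level enters as a single point on those structures.

At the geometry's own level the step has an 8.9 kcal/mol barrier in electronic energy above the separated molecules at B3LYP-D3(BJ)/def2-SVP in the gas phase. For the two sides the calculation finds a reaction energy of -62.8 kcal/mol in electronic energy between the separate, relaxed molecules of the two sides at B3LYP-D3(BJ)/def2-SVP in the gas phase.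

The level that keeps the basis set comes next, with a 6.7 kcal/mol barrier in electronic energy above the separated molecules at PBE0-D3(BJ)/def2-SVP//B3LYP-D3(BJ)/def2-SVP in the gas phase. As for the shift, set against B3LYP-D3(BJ)/def2-SVP, PBE0-D3(BJ)/def2-SVP//B3LYP-D3(BJ)/def2-SVP lowers the barrier, counted from the separated molecules, by 2.2 kcal/mol, both in electronic energy in the gas phase. The accompanying value for the two sides is a reaction energy of -71.9 kcal/mol in electronic energy between the separate, relaxed molecules of the two sides at PBE0-D3(BJ)/def2-SVP//B3LYP-D3(BJ)/def2-SVP in the gas phase.

The remaining two levels share a functional and differ in basis set. One of them yields a 12.4 kcal/mol barrier in electronic energy above the separated molecules at M06-2X/6-311+G(d,p)//B3LYP-D3(BJ)/def2-SVP in the gas phase. Here, set against B3LYP-D3(BJ)/def2-SVP, M06-2X/6-311+G(d,p)//B3LYP-D3(BJ)/def2-SVP raises the barrier, counted from the separated molecules, by 3.5 kcal/mol, both in electronic energy in the gas phase. With it comes a reaction energy of -63.9 kcal/mol in electronic energy between the separate, relaxed molecules of the two sides at M06-2X/6-311+G(d,p)//B3LYP-D3(BJ)/def2-SVP in the gas phase.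

The other of the pair returns a 13.8 kcal/mol barrier in electronic energy above the separated molecules at M06-2X/def2-TZVP//B3LYP-D3(BJ)/def2-SVP in the gas phase. The two sides are separated by a reaction energy of -61.2 kcal/mol in electronic energy between the separate, relaxed molecules of the two sides at M06-2X/def2-TZVP//B3LYP-D3(BJ)/def2-SVP in the gas phase. For the barrier, set against B3LYP-D3(BJ)/def2-SVP, M06-2X/def2-TZVP//B3LYP-D3(BJ)/def2-SVP raises the barrier, counted from the separated molecules, by 4.8 kcal/mol, both in electronic energy in the gas phase.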